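`Clc1ccc([C@H:4]2[CH2:5][CH:3]=[N:8]2)cc1`

The bonds at stake are C5-C4, C5-C3, N8-C4 and C3-N8, and the step that touches them is drawn as `Clc1ccc([C@H:4]2[CH2:5][CH:3]=[N:8]2)cc1>>Clc1ccc(/[CH:4]=[N:8]\[CH:3]=[CH2:5])cc1`.

C5-C4 breaks. C5-C3 rises to a double bond, N8-C4 rises to a double bond, and C3-N8 drops to a single bond. The drawn ring has four atoms, three carbons and one nitrogen, and the product is an open chain. As drawn, from left to right, this step is a four-electron ring opening of a 1-azetine.

C4 carries the chlorophenyl group and one hydrogen, C5 is a methylene carbon, and C3 carries one hydrogen. The one bond that breaks therefore joins the aryl-bearing carbon to the methylene carbon. How long is C5-C4 at the transition state? The optimised structures have C5-C4 measuring 1.57 Å at the reactant end of the path and C5-C4 measuring 2.16 Å at the transition state.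

Bond orders are Wiberg bond orders in the IAO basis and charges are IAO charges, at B3LYP-D3(BJ)/def2-SVP. How far has that bond travelled, judged by its bond order? The saddle point shows C5-C4 with a bond order of 0.53 at the transition state, and C5-C4 has covered 47% of the way to its product bond order.

What do the other three bonds look like at this point? The same structure has C5-C3 with a bond order of 1.32, N8-C4 with a bond order of 1.30 and C3-N8 with a bond order of 1.61.

Are these changes spread over separate stages of the path? Along the path the bonds change in one stage. And where does the saddle point lie between reactant and product? This is a central transition state.

Does either end of the stretching bond take up charge on the way? For the methylene end, the calculation places -0.29 e on C5 at the reactant end of the path and -0.35 e on C5 at the transition state. For the aryl-bearing end, it places 0.01 e on C4 at the reactant end of the path and 0.05 e on C4 at the transition state.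

How high is the climb to this structure, and where does the step end? The level is ωB97M-V/def2-TZVP//B3LYP-D3(BJ)/def2-SVP in the gas phase and the energies are given in electronic energy, unless something else is named; a barrier is counted from the minimum at the reactant end of the path. The climb comes out as a barrier in electronic energy above the minimum at the reactant end of the path at ωB97M-V/def2-TZVP//B3LYP-D3(BJ)/def2-SVP in the gas phase that comes to 39.2 kcal/mol. The open chain then stands at a reaction energy in electronic energy between the minima at the two ends of the path at ωB97M-V/def2-TZVP//B3LYP-D3(BJ)/def2-SVP in the gas phase that comes to -1.6 kcal/mol.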